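`C[C:9](C)=[S+:6][O-:8].O=[N+]([O-])c1ccc([C:1]#[CH:4])cc1`

Let us look at what is drawn on the board. C9 carries two methyl groups and a double bond to S6, which has a formal positive charge and carries the negatively charged O8. On the other partner, C1 carries the phenyl ring with its nitro group in the para position, and C4 carries a hydrogen. The reaction we want to follow is `C[C:9](C)=[S+:6][O-:8].O=[N+]([O-])c1ccc([C:1]#[CH:4])cc1>>C[C:9]1(C)[S:6][O:8][C:1](c2ccc([N+](=O)[O-])cc2)=[CH:4]1`.

The step drawn here, read from left to right, is a 1,3-dipolar cycloaddition of a sulfine (a thiocarbonyl oxide) to an alkyne.

Two bonds form, C9-C4 and O8-C1, and the product has a five-membered ring of C9, S6, O8, C1 and C4. C9-S6 drops to a single bond, and C4-C1 is drawn triple on the left and double on the right.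

How high should the climb be? From these structures a forecaster would call the sulfine a rather reactive dipole. The forecaster reasoned that its carbon-sulfur double bond and its sulfur-oxygen bond are weak and easily repolarised. It expected a barrier lower than for a typical alkyne cycloaddition with a stabilised dipole. It expected the limited distortion of the terminal alkyne to add some cost.

And the energy of the whole step? The forecaster reasoned that two new bonds replace the alkyne pi bond and the weak carbon-sulfur pi bond. It expected a normal carbon-carbon double bond in the product, conjugated with the aryl ring and bearing an enol ether oxygen. It thought the weak sulfur-oxygen bond in the ring would cost something. It expected the gains to outweigh that cost.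

Now we want numbers. The level is ωB97M-V/def2-TZVP//B3LYP-D3(BJ)/def2-SVP in the gas phase and the energies are given in electronic energy, unless something else is named; a barrier is counted from the separated molecules. The calculation gives a barrier of 22.8 kcal/mol in electronic energy above the separated molecules at ωB97M-V/def2-TZVP//B3LYP-D3(BJ)/def2-SVP in the gas phase. On the climb itself, the blind forecast of 16.0 kcal/mol for the barrier in electronic energy above the separated molecules at ωB97M-V/def2-TZVP//B3LYP-D3(BJ)/def2-SVP in the gas phase came out 6.8 kcal/mol too low.

We take the kinds of energy one at a time. Zero-point energy comes next on the board, and with it we write a barrier of 23.5 kcal/mol in electronic energy with zero-point energy above the separated molecules at ωB97M-V/def2-TZVP//B3LYP-D3(BJ)/def2-SVP in the gas phase. Moving on to enthalpy, we have a barrier of 23.2 kcal/mol in enthalpy above the separated molecules at ωB97M-V/def2-TZVP//B3LYP-D3(BJ)/def2-SVP in the gas phase. Going from electronic energy to free energy (harmonic, 1 atm) at B3LYP-D3(BJ)/def2-SVP in the gas phase raises the barrier, counted from the separated molecules, by 12.7 kcal/mol. This puts us at a barrier of 35.5 kcal/mol in free energy (harmonic, 1 atm) above the separated molecules at ωB97M-V/def2-TZVP//B3LYP-D3(BJ)/def2-SVP in the gas phase. Turning to the treatment of the low modes, we arrive at a barrier of 36.8 kcal/mol in free energy (low modes after Grimme, 1 atm) above the separated molecules at ωB97M-V/def2-TZVP//B3LYP-D3(BJ)/def2-SVP in the gas phase.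

The standard state names the reference concentration of each species in a free energy, and for dissolved molecules the convention is a molar concentration. With harmonic modes, this choice brings us to a barrier of 33.6 kcal/mol in free energy (harmonic, 1 M) above the separated molecules at ωB97M-V/def2-TZVP//B3LYP-D3(BJ)/def2-SVP in the gas phase. With the Grimme treatment, we reach a barrier of 34.9 kcal/mol in free energy (low modes after Grimme, 1 M) above the separated molecules at ωB97M-V/def2-TZVP//B3LYP-D3(BJ)/def2-SVP in the gas phase.

Where does the step lead? The calculation shows a reaction energy in electronic energy between the separate, relaxed molecules of the two sides at ωB97M-V/def2-TZVP//B3LYP-D3(BJ)/def2-SVP in the gas phase that comes to -49.0 kcal/mol. The blind forecast of -42.0 kcal/mol for the reaction energy in electronic energy between the separate, relaxed molecules of the two sides at ωB97M-V/def2-TZVP//B3LYP-D3(BJ)/def2-SVP in the gas phase came out 7.0 kcal/mol too high. The path ends with a reaction energy in electronic energy between the minima at the two ends of the path at ωB97M-V/def2-TZVP//B3LYP-D3(BJ)/def2-SVP in the gas phase that comes to -43.3 kcal/mol. We also note a reaction energy in electronic energy between the minima at the two ends of the path at B3LYP-D3(BJ)/def2-SVP in the gas phase that comes to -51.5 kcal/mol.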